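`c1coc(/[N:5]=[CH:9]/[C:8]2=[C:3]([CH3:6])CCC2)c1>>c1coc([NH:5]/[CH:9]=[C:8]2/CCC[C:3]2=[CH2:6])c1`

`C1CC(/[N:5]=[CH:9]/[C:8]2=[C:3]([CH3:6])CCC2)C1>>C1CC([NH:5]/[CH:9]=[C:8]2/CCC[C:3]2=[CH2:6])C1`

The two reactions drawn here belong to one class: read from left to right, each is a [1,5] sigmatropic shift of hydrogen from a methyl group, cis to the imine carbon and facing the lone pair of nitrogen, to the nitrogen of a 1-azadiene, giving a dienamine.

The 2-furyl member and the cyclobutyl member share one frame: a cyclopentene ring whose double bond runs between C3 and C8. C3 carries the methyl carbon C6, and C8 carries the imine carbon C9, which is double-bonded to N5. The hydrogen H6 starts on C6. In both reactions the H6-C6 bond breaks and the H6-N5 bond forms. Along the chain from C6 to N5 the drawn double bonds change places: C9-N5 drops to a single bond, C8-C9 rises to a double bond, C3-C8 drops to a single bond, and C6-C3 rises to a double bond. The one group that differs sits directly on N5, the atom that receives H6. In the 2-furyl member, N5 is bonded to a carbon of a furan ring, the ring carbon next to the oxygen. In the cyclobutyl member, N5 is bonded to a carbon of a saturated four-membered carbon ring. No bond of either ring forms or breaks. Each product has an N-H nitrogen that still bears its group and is bonded to C9, and its five-membered ring now has a methylene, C6, double-bonded to C3.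

The barriers are given in electronic energy, all of them at B3LYP-D3(BJ)/def2-SVP; either member's barrier starts from the reactant at its lowest located minimum; which barrier is the lower is said only for gaps over 1.0 kcal/mol; both media use one set of geometries, optimised in the gas phase. The 2-furyl member comes to a barrier of 31.8 kcal/mol in the gas phase, the cyclobutyl member to one of 29.4 kcal/mol: the two lie 2.4 kcal/mol apart, and the cyclobutyl member has the lower barrier. In a conductor-like polarizable continuum model of toluene one finds a barrier of 32.4 kcal/mol for the 2-furyl member and of 30.0 kcal/mol for the cyclobutyl member, a gap of 2.4 kcal/mol with the cyclobutyl member as the lower. With the change of medium the 2-furyl member's barrier moves by +0.6 kcal/mol and the cyclobutyl member's by +0.6 kcal/mol: taken as the cyclobutyl member's barrier less the 2-furyl member's, the gap is -2.4 kcal/mol before the change and after, the same to the tenth. For the 188 pairs counted in this class, which 146 reactions make up, a single barrier moves by a median of 0.2 kcal/mol, the gap of a pair by a median of 0.2 kcal/mol, signs left aside; eight of ten gaps stay within 0.5 kcal/mol; of the 106 pairs whose gap is called in the gas phase, the order in the conductor-like model of toluene is the same in 100, the reverse in none and too close to call in 6; the class's count takes in this pair too. As for a further pair of this class, the gap in the conductor-like model of toluene is usually found within 0.5 kcal/mol of the gap in the gas phase; the barriers themselves move no further in this class: 0.2 kcal/mol in the median against 0.2 kcal/mol; the 0.5 kcal/mol comes from the spread of the gaps' moves and says nothing of the error of the continuum model. This pair's own move of the gap, 0.0 kcal/mol, lies within the 0.5 kcal/mol that covers eight cases of ten; the cyclobutyl member has the lower barrier in the gas phase and in the conductor-like model of toluene alike: the order holds.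

How often such an estimate holds was counted on some computed cases of the class; for further cases it may hold less often.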